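The ring in which the bonds change has six atoms, and the reaction as drawn shows them: `Br[c:6]1o[cH:5][cH:2][cH:9]1.CCC(=O)/[CH:3]=[CH:1]\C>>CCC(=O)[C@@H:3]1[C@H:5]2O[C@:6](Br)([CH:9]=[CH:2]2)[C@@H:1]1C`. Four of these atoms, C6, C9, C2 and C5, are carbons of `Br[c:6]1[cH:9][cH:2][cH:5]o1`. The bromine sits on C6, and C5 is the other carbon next to the oxygen. The remaining two, C3 and C1, are the carbons of the double bond in `C/[CH:1]=[CH:3]\C(=O)CC`. C3 carries the propanoyl group and C1 a methyl group. As drawn, from left to right, this step is a Diels-Alder reaction. Two new bonds close the ring: C6-C1 forms and C5-C3 forms. In the same step C9-C2 rises to a double bond, C6-C9 drops to a single bond, C2-C5 drops to a single bond, and C1-C3 drops to a single bond. The transition state is endo, with the propanoyl group as the reference group, and in it that group's carbonyl is s-cis to the reacting C1-C3 double bond.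

There is one saddle point here, yet several numbers can be quoted as its barrier. Which kind of energy is meant? From which starting point is the count made? How far does each choice move the number?

What follows is electronic energy at ωB97M-V/def2-TZVP on geometries from B3LYP-D3(BJ)/def2-SVP in the gas phase, with each barrier counted from the separated molecules, wherever nothing else is named. Start with the bare electronic energy: the step has an 18.1 kcal/mol barrier in electronic energy above the separated molecules at ωB97M-V/def2-TZVP//B3LYP-D3(BJ)/def2-SVP in the gas phase. Zero-point energy is the next kind to bring in, and with it the saddle point stands at a 19.3 kcal/mol barrier in electronic energy with zero-point energy above the separated molecules at ωB97M-V/def2-TZVP//B3LYP-D3(BJ)/def2-SVP in the gas phase. Enthalpy comes after that, and the calculation finds an 18.7 kcal/mol barrier in enthalpy above the separated molecules at ωB97M-V/def2-TZVP//B3LYP-D3(BJ)/def2-SVP in the gas phase. Free energy is the next kind, and the computed result is a 33.2 kcal/mol barrier in free energy (harmonic, 1 atm) above the separated molecules at ωB97M-V/def2-TZVP//B3LYP-D3(BJ)/def2-SVP in the gas phase.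

The soft vibrations are the next thing to look at. The treatment of low modes after Grimme places the entropy of each vibration between that of a harmonic oscillator and that of a free rotor, closer to the rotor the softer the vibration, and it leaves zero-point energy and enthalpy harmonic. That treatment gives the step a 33.7 kcal/mol barrier in free energy (low modes after Grimme, 1 atm) above the separated molecules at ωB97M-V/def2-TZVP//B3LYP-D3(BJ)/def2-SVP in the gas phase.

The standard state is the remaining choice among the kinds of energy. With harmonic modes the step has a 31.3 kcal/mol barrier in free energy (harmonic, 1 M) above the separated molecules at ωB97M-V/def2-TZVP//B3LYP-D3(BJ)/def2-SVP in the gas phase. With low modes after Grimme it has a 31.8 kcal/mol barrier in free energy (low modes after Grimme, 1 M) above the separated molecules at ωB97M-V/def2-TZVP//B3LYP-D3(BJ)/def2-SVP in the gas phase.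

Every count so far began at the separated molecules. The two partners also form a complex, and the path can be counted from that minimum. How far apart do the two zeros lie? Counted from the complex of the two partners the barrier in electronic energy at B3LYP-D3(BJ)/def2-SVP in the gas phase is 7.4 kcal/mol higher than counted from the separated molecules. Keep basis-set superposition in mind: with a double-zeta basis, partners that sit close use each other's basis functions, so the complex and the saddle point both come out a few kcal/mol too low relative to the separated molecules. Now for the barrier itself, read from the complex.

In bare electronic energy the step has a 23.9 kcal/mol barrier in electronic energy above the complex of the two partners at ωB97M-V/def2-TZVP//B3LYP-D3(BJ)/def2-SVP in the gas phase. Free energy from that same complex comes to a 27.5 kcal/mol barrier in free energy (harmonic, 1 atm) above the complex of the two partners at ωB97M-V/def2-TZVP//B3LYP-D3(BJ)/def2-SVP in the gas phase. With low modes after Grimme the step shows a 26.3 kcal/mol barrier in free energy (low modes after Grimme, 1 atm) above the complex of the two partners at ωB97M-V/def2-TZVP//B3LYP-D3(BJ)/def2-SVP in the gas phase.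

Where does the step lead? The path shows a reaction energy that comes to -3.6 kcal/mol in electronic energy between the minima at the two ends of the path at B3LYP-D3(BJ)/def2-SVP in the gas phase. The step ends with a reaction energy that comes to -11.0 kcal/mol in electronic energy between the minima at the two ends of the path at ωB97M-V/def2-TZVP//B3LYP-D3(BJ)/def2-SVP in the gas phase.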